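A: Two bonds change in `C1C(CCc2c(N)n[c:4]([Cl:1])nc2C)CCN(C(=O)[C@H](C)NC(c2c(C)[nH]nc2)=O)C1.C[NH:7]C>>c1(c(cn[nH]1)C(=O)N[C@@H](C)C(N1CCC(CCc2c(N)n[c:4](nc2C)[NH+:7](C)C)CC1)=O)C.[Cl-:1]`: C4-N7 forms and C4-Cl1 breaks.

B: What do the structures carry around those atoms?

A: The substrate has a six-membered ring with two ring nitrogens. C4 lies between those nitrogens and bears Cl1. N7 of the dimethylamine carries two methyl groups and one hydrogen. In the product N7 keeps all three, gains C4 as a fourth neighbour and bears a formal plus charge, while Cl1 stands apart as a chloride anion.

A: The step is an attack of a neutral amine on a heteroaryl carbon that carries chlorine.

B: How high is its barrier, and how many numbers can one saddle point carry?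

A: One thing to fix: barriers start from the isolated molecules, in gas-phase electronic energy, unless noted. The energies and coordinates are those of the neural network potential OrbMol v2. This step has a barrier that comes to 10.7 kcal/mol in electronic energy above the separate molecules. A single starting conformer stands behind the barrier.

B: That is electronic energy. Which other kind does the calculation offer?

A: Free energy, and in that comparison in free energy (low modes treated after Grimme, at 298 K and 1 atm), the barrier from the isolated molecules stands 15.4 kcal/mol above its value in electronic energy. The step then carries a barrier that comes to 26.1 kcal/mol in free energy above the isolated molecules.

B: What does the treatment of low modes after Grimme do?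

A: It gives each vibration an entropy between that of a harmonic oscillator and that of a free rotor, the softer the vibration the closer to the rotor, while zero-point energy and enthalpy stay harmonic.

B: And the zero of the count? Do the two partners offer another one?

A: They do, and the electronic barrier is 7.2 kcal/mol higher from the partners' complex than from the separated molecules. Electronic energy then gives a barrier that comes to 17.9 kcal/mol in electronic energy above the partners' complex. Its free-energy counterpart is a barrier that comes to 19.8 kcal/mol in free energy above the two partners' complex.

B: Where does the step lead?

A: The step shows a -0.6 kcal/mol reaction energy in electronic energy between the two end minima, where the products remain together as an ion pair (from the complex, not from the isolated molecules). The potential approximates ωB97M-V/def2-TZVPD. To match DFT on steps of this kind, the energy of the saddle point was lowered by three tenths of a kcal/mol. A hydrogen bond that is not drawn joins a hydrogen on nitrogen of the dimethylamine to a carbonyl oxygen of the substrate at the saddle point and at the end.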